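Which bonds change in `C[O:9]/[CH:2]=N\[C:3](N)=[CH:1]\C>>C[O:9][CH:1](C)[C:3]1(N)N=[CH:2]1`, and how high is the barrier of this step?

What changes in this step is this: a carbon-carbon bond forms, a carbon-oxygen bond forms, a carbon-oxygen bond breaks and a carbon-carbon double bond becomes a single bond; the class of this step holds steps that start from one molecule, taken from a public data set and computed anew, that share one pattern of such changes with it. In the steps of one class the same bonds change and the same ones share an atom; the members have at most 10 non-hydrogen atoms.

Take the bonds by their labels: C3-C2 forms, C1-O9 forms, C2-O9 breaks, and C3-C1 drops to a single bond. The reactant is one open-chain molecule. C2 carries one hydrogen and, through O9, a methoxy group, and it is double-bonded to a nitrogen. That nitrogen is singly bonded to C3, which carries an amino group and is double-bonded to C1. C1 carries one hydrogen and a methyl group. At the saddle point the reacting atoms C1, C3, C2 and O9 form a ring of four atoms. In the product, the new C3-C2 bond closes a three-membered ring of C2, C3 and the nitrogen, and C2 now bears a hydrogen and no oxygen. C3 is a ring atom that bears the amino group and the side chain through C1. C1 now bears the methoxy group through O9, beside its hydrogen and its methyl group.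

Measured from the minimum at the reactant end of the path, the two barriers share one level, B3LYP-D3(BJ)/def2-SVP in the gas phase, which also gave geometries and harmonic frequencies; in this class one molecule passes through the saddle point. To the electronic barrier is added the change in zero-point energy, the energy that a molecule's vibrations keep even at absolute zero. The electronic barrier of this step, 94.3 kcal/mol, becomes 91.0 kcal/mol with zero-point energy: the correction amounts to -3.3 kcal/mol. Over 120 counted steps of the class: a median correction of -2.5 kcal/mol, -3.4 kcal/mol to -1.7 kcal/mol for four in five; this step's correction lies inside that range. Taking 2.5 kcal/mol off the electronic barrier of each of these steps gave the one with zero-point energy to within 0.9 kcal/mol in at least four cases in five: the margin to keep. What the median correction gives here, 91.8 kcal/mol, misses the computed 91.0 kcal/mol by 0.8 kcal/mol: inside the margin.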